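The question: which bonds does this step make and break, and what does the calculation give for it and for a further step of its class?

In `c1n[cH:8][n:3][n:9][cH:6]1.CS[C:1]#[CH:5]>>CS[c:1]1[cH:8]nc[cH:6][cH:5]1.[N:9]#[N:3]`, the methylthio group sits on C1 of the alkyne and a hydrogen on its other end, C5, while C6 and C8 of the triazine each bear a hydrogen; C6 is bonded to N9, and C8 to N3 and to the ring nitrogen that carries no label. As drawn, from left to right, this step is a Diels-Alder reaction of a triazine or pyridazine with an alkyne in which dinitrogen leaves in the same kinetic step. From the saddle point the path followed at this level leads down to the aromatic ring and dinitrogen and passes the bicyclic adduct's geometry without stopping at a minimum.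

The triazine is a ring of six atoms, three of them nitrogen. On the product side stand a pyridine, a ring of six atoms with one nitrogen, and dinitrogen. C6-C5 forms and C8-C1 forms, and these two new bonds tie both alkyne carbons into the ring. C6-N9 breaks and N3-C8 breaks, so N9 and N3 are cut out of the ring. These two atoms, ring neighbours in the triazine, are joined by a triple bond in dinitrogen. C1 and C5, joined by a triple bond in the alkyne, are ring neighbours in the pyridine. The pyridine nitrogen is bonded to C8, and C8 to C1, the carbon with the methylthio group.

The geometries come from B3LYP-D3(BJ)/def2-SVP and stay the same at both levels; a reaction energy is the difference between the separate, relaxed molecules of the two sides; the energies are electronic, in the gas phase. The reaction energy of this step is -96.8 kcal/mol at B3LYP/def2-SVP, -100.1 kcal/mol at B3LYP-D3(BJ)/def2-SVP; the shift is -3.3 kcal/mol. For this class (156 counted steps), the median shift is -3.9 kcal/mol and eight of ten fall between -5.6 kcal/mol and -2.8 kcal/mol; this step, one of those counted, lies inside that span. On a further step of the class, its reaction energy at B3LYP/def2-SVP less 3.9 kcal/mol stands for the one at B3LYP-D3(BJ)/def2-SVP, usually to within 1.7 kcal/mol, that span's farthest reach from its median; it is the shift's spread that the margin measures: how near either level comes to the true value is another matter. For this step the rule yields -96.8 kcal/mol less 3.9 kcal/mol, that is -100.7 kcal/mol; at B3LYP-D3(BJ)/def2-SVP the calculation gives -100.1 kcal/mol, 0.6 kcal/mol away, inside the margin.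

How often such an estimate holds was counted on some computed cases of the class; for further cases it may hold less often.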